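Along what path, and over how high a barrier, does the reaction `Fc1cccc([CH2:8][OH:4])c1.FC[CH:5]=[O:1]>>Fc1cccc([CH:8]=[O:4])c1.FC[CH2:5][OH:1]` run?

C8 carries H8, the hydroxyl oxygen O4 and a benzene ring with a fluorine meta to it. O4 carries H4. C5 is the carbonyl carbon of the other molecule; it is double-bonded to O1 and joined to a fluoromethyl group. H8 has to pass from C8 to C5 and H4 from O4 to O1, so H8-C5 and H4-O1 form, and H8-C8 and O4-H4 break. C8-O4 rises to a double bond and C5-O1 drops to a single bond.

The step drawn here, read from left to right, is an uncatalysed transfer of two hydrogens from an alcohol to a carbonyl group.

The forecaster reasoned that with no catalyst the whole exchange would have to happen in one thermal event. That event should be costly in the gas phase because H8-C8 would have to stretch before H8-C5 could take over. The forecaster expected the aryl ring on C8 and the fluoromethyl group beside C5 to lower the barrier. It reasoned that H4 would already lie close to O1 in the complex, so H4-O1 should tighten first and cheaply. The forecaster thought that O4-H4 would be lost only as H8 crossed. The transition state should then be central, with H4 ahead of H8. The forecaster pictured a path in two stages, a proton stage and then a hydride stage.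

What follows is electronic energy at B3LYP-D3(BJ)/def2-SVP in the gas phase, with each barrier counted from the complex of the two partners, wherever nothing else is named. By bond order is meant the Wiberg bond order in the IAO basis, by charge the IAO charge.

For the bonds at H8 and H4 in the calculation, once 1% of the stretch of the path in which the bonds change lies behind, the electronic energy at B3LYP-D3(BJ)/def2-SVP in the gas phase has come to 7.9 kcal/mol above the complex of the two partners; H8-C5 measures 1.97 Å (bond order 0.04), H4-O1 measures 1.70 Å (0.09), H8-C8 measures 1.11 Å (0.88), O4-H4 measures 0.97 Å (0.78).

Where does the transition state lie? The transition state comes at 53% of the stretch of the path in which the bonds change. The blind forecast that the transition state would be central holds: at the transition state the four forming and breaking bonds stand, on average, at 48% of their change in bond order; under 40% counts as early and over 60% as late, so it is central; the per cent of the stretch measures something else, the place on the way.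

How high is the barrier? The calculation arrives at a barrier that comes to 30.8 kcal/mol above the complex of the two partners, in electronic energy at ωB97M-V/def2-TZVP//B3LYP-D3(BJ)/def2-SVP in the gas phase. The path itself has a barrier that comes to 24.7 kcal/mol above the complex of the two partners, in electronic energy at B3LYP-D3(BJ)/def2-SVP in the gas phase. The blind forecast of 35.0 kcal/mol for the barrier in electronic energy above the complex of the two partners at B3LYP-D3(BJ)/def2-SVP in the gas phase came out 10.3 kcal/mol too high.

Do the two breaking bonds change together or one after the other? Along the path H8-C8 and O4-H4 change together. For H4-O1 against O4-H4, the blind forecast that H4-O1 would change before O4-H4 along the path stays open: the calculation does not settle it. The forecast that the path would run in two stages does not hold: the path has a single stage.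

Back at H8 and H4, once 94% of the stretch of the path in which the bonds change lies behind, the electronic energy at B3LYP-D3(BJ)/def2-SVP in the gas phase has come to 4.8 kcal/mol above the complex of the two partners; H8-C5 measures 1.11 Å (bond order 0.86), H4-O1 measures 0.98 Å (0.75), H8-C8 measures 1.84 Å (0.06), O4-H4 measures 1.60 Å (0.12). The point at 94% of that stretch is not the path's end: its energy stands 13.4 kcal/mol above the minimum at the product end of the path. The step has a -8.6 kcal/mol reaction energy between the minima at the two ends of the path, in electronic energy at B3LYP-D3(BJ)/def2-SVP in the gas phase.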